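What can be read off the structures as drawn? In `C/[CH:4]=[S+:3]/[O-:6]`, C4 carries a methyl group and a hydrogen and is joined to S3, which carries O6. The drawing puts a positive charge on S3 and a negative charge on O6. The partner is an alkyne: `[CH:5]#[C:1]C(F)(F)F` in one member, `[CH:5]#[C:1]C(C)(C)C` in the other. In both, C5 is the terminal carbon and bears a hydrogen, while C1 bears the group that varies. Two bonds must form, C4-C1 and O6-C5, and they close a ring of five atoms. The only change is therefore the group on C1, an atom that gains a bond.

What could a reader anticipate from this alone? The forecaster reasoned that a tert-butyl group on C1 would have to pass close to the methyl group on C4 as the ring closes. A compact trifluoromethyl group should interfere much less with that approach. The forecaster argued that the bonding of O6 to C5 would push electron density toward C1. The forecaster judged that a trifluoromethyl group there would stabilize that charge and would lower the empty orbital of the alkyne. A tert-butyl group was thought to do the opposite. The forecaster reasoned that both effects would point the same way. The forecaster expected the trifluoromethyl member to have the lower barrier, by a clear gap.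

Barriers are counted from the separated molecules; unless something else is named they are given in electronic energy, in the gas phase, at ωB97M-V/def2-TZVP//B3LYP-D3(BJ)/def2-SVP. The blind forecast that the trifluoromethyl member would have the lower barrier holds: the barrier in electronic energy above the separated molecules at ωB97M-V/def2-TZVP//B3LYP-D3(BJ)/def2-SVP in the gas phase for the tert-butyl member, 25.9 kcal/mol, is higher than that for the trifluoromethyl member, 16.3 kcal/mol. How far apart do the two barriers lie? The barrier in electronic energy above the separated molecules at ωB97M-V/def2-TZVP//B3LYP-D3(BJ)/def2-SVP in the gas phase of the tert-butyl member lies 9.6 kcal/mol above that of the trifluoromethyl member. The blind forecast of 5.0 kcal/mol for the gap by which the trifluoromethyl member would lie below the other, both barriers taken in electronic energy above the separated molecules at ωB97M-V/def2-TZVP//B3LYP-D3(BJ)/def2-SVP in the gas phase, came out 4.6 kcal/mol too small.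

What has to be known next is how each transition state looks at the reacting atoms. The group stands on C1. The next bond to ask about is C4-C1, and then O6-C5, the other bond that closes the ring. Bond orders are Wiberg bond orders in the IAO basis, at B3LYP-D3(BJ)/def2-SVP. The two members are about the same in the C4-C1 distance, the O6-C5 distance, the mean share of their change in bond order that the two forming bonds have made and the synchronicity, all at the transition state. And within each member? O6-C5 and C4-C1 are about equally far along at the transition state of the trifluoromethyl member, and C4-C1 and O6-C5 are about equally far along at the transition state of the tert-butyl member. Where on the path do these saddle points stand? The transition state is early in both members.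

Where does the step end? The reaction energy in electronic energy between the separate, relaxed molecules of the two sides at ωB97M-V/def2-TZVP//B3LYP-D3(BJ)/def2-SVP in the gas phase for the trifluoromethyl member, -59.7 kcal/mol, is lower than that for the tert-butyl member, -48.0 kcal/mol.

One check remains: does the order of the two barriers hang on the method? The barrier in electronic energy above the separated molecules at B3LYP-D3(BJ)/def2-SVP in the gas phase for the tert-butyl member, 15.1 kcal/mol, is higher than that for the trifluoromethyl member, 5.8 kcal/mol.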